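Let us start with what stands on the board. In `N[CH2:2][OH:5]` the carbon C2 carries an amino group, the hydrogen H2 and the hydroxyl oxygen O5, and O5 carries H5. In `[H]/N=C/[N:1]=[N:8]\[H]` the nitrogen N1 is doubly bonded to N8; N1 is attached to the carbon of an imine group, and N8 bears one hydrogen. The products are `N[CH:2]=[O:5]` and `[H]/N=C/[NH:1][NH2:8]`.

We read the changes off the drawings. C2-H2 breaks and O5-H5 breaks. H2-N1 forms and H5-N8 forms. C2-O5 rises to a double bond, and N1-N8 drops to a single bond. So two hydrogens pass from one molecule to the other in the same step, one from carbon and one from oxygen, and each nitrogen of the double bond takes one of them. At the saddle point the reacting atoms form a ring of six atoms: C2, H2, N1, N8, H5 and O5.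

What is open for us? How high is the barrier of this double transfer? How much does that number move when we keep the geometries and change the level? And what does the dispersion term do to it?

Before any energy goes on the board we fix our convention: the level is B3LYP-D3(BJ)/def2-SVP in the gas phase and the energies are given in electronic energy, unless something else is named; a barrier is counted from the separated molecules.

Now the barriers, level after level. As the single points tell us, on the geometries optimised at B3LYP-D3(BJ)/def2-SVP, the saddle point's and those of the minima on both sides, the barrier in electronic energy above the separated molecules in the gas phase comes to 15.3 kcal/mol at B3LYP-D3(BJ)/def2-SVP, 19.3 kcal/mol at B3LYP/def2-SVP and 30.6 kcal/mol at ωB97M-V/def2-TZVP.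

The reaction energies get a corner of their own. With the geometry's own level we obtain a reaction energy in electronic energy between the separate, relaxed molecules of the two sides at B3LYP-D3(BJ)/def2-SVP in the gas phase that comes to -43.3 kcal/mol. Next to it we write a reaction energy in electronic energy between the separate, relaxed molecules of the two sides at B3LYP/def2-SVP//B3LYP-D3(BJ)/def2-SVP in the gas phase that comes to -43.2 kcal/mol. The third entry is a reaction energy in electronic energy between the separate, relaxed molecules of the two sides at ωB97M-V/def2-TZVP//B3LYP-D3(BJ)/def2-SVP in the gas phase that comes to -39.1 kcal/mol.

Then the shifts of the barrier. For the dispersion term, at B3LYP-D3(BJ)/def2-SVP, in electronic energy, the D3(BJ) dispersion term lowers the barrier, counted from the separated molecules, by 3.9 kcal/mol. For the remaining level, set against B3LYP-D3(BJ)/def2-SVP, ωB97M-V/def2-TZVP//B3LYP-D3(BJ)/def2-SVP raises the barrier, counted from the separated molecules, by 15.2 kcal/mol, both in electronic energy in the gas phase.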